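In `O=[c:7]1[o:2][n:6][c:3](-[c:1]2ccc(C(F)F)nc2)[o:9]1>>O=[C:7]=[O:2].FC(F)c1cc[c:1]([N:6]=[C:3]=[O:9])cn1` one bond has to be made, C1-N6, and three have to be broken, C1-C3, N6-O2 and C7-O9. The reactant is a dioxazolone, a five-membered ring of two oxygen atoms, one nitrogen atom and two carbon atoms, with a pyridine ring as its one substituent. Within the dioxazolone, C7 is the carbonyl carbon, with its exocyclic oxygen, and stands between O2 and O9; O2 is joined to N6 and O9 to C3, while N6 and C3 share a double bond. C3 carries the pyridine ring through C1, a carbon atom of that ring. The difluoromethyl group sits on the pyridine carbon across the ring from C1, next to the pyridine nitrogen. In the products the five-membered ring is gone. C7 leaves with O2 and its exocyclic oxygen as carbon dioxide, in which O2-C7 rises to a double bond. The other product is an isocyanate: C1 now bears N6, and C3 stands between N6 and O9, where C3-O9 rises to a double bond.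

50 reactions that we have computed ourselves make up a card (a summary in numbers, counted over reactions of one class) of this reaction's class: each is, as drawn, a loss of carbon dioxide from a dioxazolone to an isocyanate (the Lossen type); they all start from a 1,4,2-dioxazol-5-one whose position 3 bears a pyridin-3-yl ring with a group at its own position 6. Electronic energies throughout, at ωB97M-V/def2-TZVP//B3LYP-D3(BJ)/def2-SVP in the gas phase; barriers are measured from the minimum at the reactant end of the path. The card's barriers: median 44.5 kcal/mol; eight in ten from 44.1 kcal/mol to 45.0 kcal/mol. The card's test on itself: each member is left out in turn and given the median of the others; the mean absolute error is 0.3 kcal/mol, and 100% of the estimates lie within two kcal/mol. Made without this reaction, the estimate is 44.5 kcal/mol. This reaction's barrier from the calculation itself is 44.9 kcal/mol. The range of eight in ten of the card's barriers has this one at its upper edge, within 0.1 kcal/mol of that end. By 0.4 kcal/mol the estimate is too low: a miss larger than the card's mean error, 0.3 kcal/mol. At the saddle point, C1-N6: between 2.13 Å and 2.16 Å in eight of ten of the card's reactions, 2.15 Å by the card's estimate, 2.16 Å in the calculation; C1-C3: between 1.52 Å and 1.53 Å in eight of ten of the card's reactions, 1.52 Å by the card's estimate, 1.53 Å in the calculation; N6-O2: between 1.91 Å and 1.95 Å in eight of ten of the card's reactions, 1.93 Å by the card's estimate, 1.91 Å in the calculation; C7-O9: between 2.06 Å and 2.20 Å in eight of ten of the card's reactions, 2.13 Å by the card's estimate, 2.20 Å in the calculation.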